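`Fc1cccc([N:4]=[N+:8]=[N-:1])c1.C/[CH:2]=[CH:5]/C=O`

What has to be made and what has to give way between N4, N8, N1, C2 and C5 in `Fc1cccc([N:4]=[N+:8]=[N-:1])c1.C/[CH:2]=[CH:5]/C=O>>C[C@H:2]1[N:4](c2cccc(F)c2)[N:8]=[N:1][C@@H:5]1C=O`? The step drawn here, read from left to right, is a 1,3-dipolar cycloaddition of an azide to an alkene. Two bonds form, and you can name them straight off: N4-C2 and N1-C5. Nothing drawn breaks outright. N4-N8 drops to a single bond, and C2-C5 drops to a single bond. And N1-N8? It stands as a double bond in both drawings, in the azide and in the ring.

Now take the molecules one at a time. The azide is `[N-:1]=[N+:8]=[N:4]c1cccc(F)c1`, a chain of three nitrogens, N4, N8 and N1, with N8 in the middle. N8 bears a formal plus charge and N1 a formal minus charge. N4 is the nitrogen joined to the benzene ring. That ring carries a fluorine, and one ring carbon stands between the carbon holding N4 and the carbon holding the fluorine.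

The partner is `C/[CH:2]=[CH:5]/C=O`, an aldehyde of four carbons with its double bond between C2 and C5. What sits on those two carbons? C2 carries a methyl group and one hydrogen. C5 carries the formyl group and one hydrogen, so the carbon-oxygen double bond stands right next to the carbon-carbon double bond.

Where does each atom end up? Read the product, `C[C@@H:2]1[C@@H:5](C=O)[N:1]=[N:8][N:4]1c1cccc(F)c1`. N4 is bonded to C2, so the nitrogen with the aryl group sits next to the carbon with the methyl group. N1 is bonded to C5, so the end nitrogen of the chain sits next to the carbon with the formyl group. The product has a ring of five atoms as drawn: C2, N4, N8, N1 and C5. N4 now has three bonds, to the benzene ring, to N8 and to C2, and the formal charges are gone. C2 and C5 are both stereocentres as drawn.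

At the saddle point the reacting atoms form a ring of five atoms, and the aldehyde's carbonyl group is s-cis to the reacting C2-C5 double bond. How far along its path does that saddle point lie, and where does this step stand among its like?

Energies are electronic, at B3LYP-D3(BJ)/def2-SVP in the gas phase, counted from the complex of the two partners; how far a bond has come means the share made of its change in Wiberg bond order between the path's two ends. This step's barrier is 17.6 kcal/mol and its reaction energy -18.1 kcal/mol. The saddle point has N4-C2 at 2.08 Å (bond order 0.36) and N1-C5 at 2.21 Å (bond order 0.32). 35%: so far, on the mean, the two forming bonds have come at the saddle point; over 434 steps of the class, computed alike, the median is 35%, and the middle eight tenths run from 26% to 39%: this step lies inside that span. Up to a reaction energy of -21.0 kcal/mol, their median, these steps make up the more downhill half, with saddle points at a median of 34%; the other half at 37%: in this class the bonds have come less far at the saddle points of the more downhill steps; this step is of the less downhill half. Three classes, computed alike and ordered by their median reaction energies, each with that median and, behind it, the median of how far the bonds have come at its saddle points: a 1,3-dipolar cycloaddition of an azomethine imine to an alkene, 120 steps: -37.5 kcal/mol, 31%; this step's class, 434 steps: -21.0 kcal/mol, 35%; a [2+2] cycloreversion of a beta-lactone to a ketene and a carbonyl compound, 143 steps: +25.4 kcal/mol, 62%. In this step's class the bonds have come within 9 points of the class's median in eight of ten or more of the steps: so much to allow for on a next step of the class; less far the more downhill that next step is.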